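`N#[C:3][CH2:6][C:4](=O)[O:9]O`

The ring of atoms in which the bonds change has four members at the saddle point, C3, C6, C4 and O9, in the reaction `N#[C:3][CH2:6][C:4](=O)[O:9]O>>O=[C:4]=[CH2:6].N#[C:3][O:9]O`. This step is classed by the bonds that change in it: a carbon-oxygen bond forms, a carbon-carbon bond breaks, a carbon-oxygen bond breaks and a carbon-carbon single bond becomes a double bond; the other members are steps that start from one molecule, taken from two public data sets and computed anew, that share this pattern. For the class it counts which bonds change and which of them share an atom, nothing else in the molecule; no member has more than 10 non-hydrogen atoms. The reactant is a single open-chain molecule with seven non-hydrogen atoms, a peroxy acid that carries a cyano group on its methylene carbon. That methylene carbon, C6, bears two hydrogens and links the cyano carbon C3 to the carbonyl carbon C4. C3 is triply bonded to nitrogen. C4 bears a doubly bonded oxygen and the peroxy oxygen O9, and O9 is bonded in turn to a terminal hydroxyl oxygen. C3 and O9 are unbonded in the reactant, with C6 and C4 lying between them along the chain. No atom bears a formal charge in the reactant or in either product. The O9-C3 bond forms, joining the cyano carbon to the peroxy oxygen. C6-C3 breaks and C4-O9 breaks, which leaves two molecules. C6-C4 rises to a double bond. One product is ketene, in which C4 is doubly bonded to both C6 and oxygen. The other is a hydroperoxide in which C3 bears nitrogen and O9. B3LYP-D3(BJ)/def2-SVP, gas phase, for energies, geometries and harmonic frequencies alike; in this class one molecule passes through the saddle point, and both barriers count from the minimum at the reactant end of the path. The zero-point energy is the vibrational energy left at absolute zero; the saddle point's share less the starting point's is added to the electronic barrier. -2.6 kcal/mol: that is the correction of this step, whose barrier is 78.6 kcal/mol in electronic energy and 76.0 kcal/mol with zero-point energy. -3.1 kcal/mol is the median correction over 325 of the class's steps, and -4.3 kcal/mol to -2.0 kcal/mol holds four in five of them; the step told here lies inside that range. A margin of 1.2 kcal/mol around the electronic barrier less 3.1 kcal/mol took in at least four in five of these steps: keep it for a further step. Tried on this step: 78.6 kcal/mol with 3.1 kcal/mol taken off comes to 75.5 kcal/mol; the calculation gives 76.0 kcal/mol: 0.5 kcal/mol off, inside the margin.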